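`[H]/[N:5]=[C:6](\N(C)N)[NH:2][CH:7](OC)[CH3:3]`

A: The methoxy group sits on C7, and C7 also carries the methyl carbon C3 and the nitrogen N2. N2 is bonded to C6, and C6 bears two further nitrogens: the imine nitrogen N5, which holds one hydrogen, and a nitrogen with a methyl group and an amino group. The step as drawn is `[H]/[N:5]=[C:6](\N(C)N)[NH:2][CH:7](OC)[CH3:3]>>[H]/[N:2]=[C:6](\N(C)N)[NH2:5].CO[CH:7]=[CH2:3]`.

B: Which bonds have to change?

A: N5-H3 forms, and C3-H3 and C7-N2 break. C7-C3 rises to a double bond, C6-N2 rises to a double bond, and C6-N5 drops to a single bond. The reacting atoms N5, C6, N2, C7, C3 and H3 form a ring of six atoms at the transition state.

B: So H3 travels from the methyl carbon C3 to N5, and N2 stays on C6?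

A: Yes. The products are the enol ether `C=COC` and `[H]/N=C(/N)N(C)N`.

B: What would one expect from the structures alone?

A: The forecaster reasoned that the lone pair on the methoxy oxygen would delocalize into the emptying orbital as C7-N2 lengthened. It expected that cleavage to be cheap and to run ahead of the arrival of H3 on N5. The forecaster argued that N2 would leave easily since it would simply become the imine nitrogen.

B: And the price of moving the hydrogen?

A: The forecaster thought that pulling a hydrogen off an unactivated methyl group would be the expensive part. It expected the methoxy group and the basic nitrogen N5 to keep the barrier below that of unassisted cases.

B: What shape of path would that give?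

A: The forecaster pictured one saddle and a single continuous stage, with no charged intermediate. It reasoned that the heavy atoms would be well on their way at the saddle point while the hydrogen transfer would trail. It concluded that this would place the transition state midway overall.

B: Then to the path. What are the terms?

A: Unless something else is named, an energy here is an electronic energy at B3LYP-D3(BJ)/def2-SVP in the gas phase, and a barrier is counted from the minimum at the reactant end of the path. Bond orders are Wiberg bond orders in the IAO basis.

B: What do I watch on the climb?

A: H3 between C3 and N5, and the link from C7 to N2. In that ring, 51% into the stretch of the path in which the bonds change, the electronic energy at B3LYP-D3(BJ)/def2-SVP in the gas phase stands at 45.8 kcal/mol above the minimum at the reactant end of the path; N5-H3 is 1.34 Å long (bond order 0.41), C3-H3 is 1.34 Å long (0.49), C7-N2 is 2.01 Å long (0.47).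

B: How high is the top of the climb?

A: The calculation gives a 46.0 kcal/mol barrier in electronic energy above the minimum at the reactant end of the path at B3LYP-D3(BJ)/def2-SVP in the gas phase. Beside it stands a 50.9 kcal/mol barrier in electronic energy above the minimum at the reactant end of the path at ωB97M-V/def2-TZVP//B3LYP-D3(BJ)/def2-SVP in the gas phase. The blind forecast of 38.0 kcal/mol for the barrier in electronic energy above the minimum at the reactant end of the path at B3LYP-D3(BJ)/def2-SVP in the gas phase lies 8.0 kcal/mol under the calculated value.

B: Where on the path is that top?

A: The transition state comes at 52% of the stretch of the path in which the bonds change. Concerning its place, the blind forecast that the transition state would be central holds: judged by how far the bond changes have come, the transition state is central.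

B: And do the bonds change together or one after the other?

A: Take the three bonds in turn. C7-N2 is half changed at 50% of the stretch of the path in which the bonds change, C3-H3 is half changed at 51% of that stretch, and N5-H3 is half changed at 52% of that stretch.

B: And at the transition state itself?

A: At the transition state, C3-H3 and N5-H3 are about equally far along, and C3-H3 and C7-N2 are about equally far along at the transition state. For the sequence, the blind forecast that C7-N2 would change before N5-H3 along the path stays open: the calculation does not settle it.

B: What is the form of the path as a whole?

A: The forecast that the path would run in one stage holds: the path has a single stage.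

B: Which atoms do I look at beyond the top?

A: Again H3 and the link from C7 to N2. On the descent, 75% into the stretch of the path in which the bonds change, the electronic energy at B3LYP-D3(BJ)/def2-SVP in the gas phase stands at 33.8 kcal/mol above the minimum at the reactant end of the path; N5-H3 is 1.04 Å long (bond order 0.80), C3-H3 is 1.82 Å long (0.09), C7-N2 is 2.20 Å long (0.16). At 75% of that stretch the path is not yet at its end: the energy there lies 22.2 kcal/mol above the minimum at the product end of the path. The whole step has a reaction energy of 11.6 kcal/mol in electronic energy between the minima at the two ends of the path at B3LYP-D3(BJ)/def2-SVP in the gas phase.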